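`C=C(C)[N@H+:5]([O-:7])[C:1](N)=O`

The bonds to make and break, C1-O7 and N5-C1, stand in the drawn reaction `C=C(C)[N@H+:5]([O-:7])[C:1](N)=O>>C=C(C)[NH:5][O:7][C:1](N)=O`. This step is classed by the bonds that change in it: a carbon-oxygen bond forms and a carbon-nitrogen bond breaks; the other members are steps that start from one molecule, taken from a public data set and computed anew, that share this pattern. The sorting looks at the changing bonds and at which of them share an atom, at nothing beyond in the molecule; the members hold up to 10 non-hydrogen atoms.

The reactant is an open-chain molecule with opposite formal charges drawn on two neighbouring atoms. N5 carries the positive charge and has four neighbours: one hydrogen, the negatively charged O7, the carbonyl carbon C1, and the central alkene carbon of an isopropenyl group, which also bears a methyl group and a terminal methylene. O7 has N5 as its sole neighbour. C1 is the carbon of a carbamoyl group: it bears a doubly bonded oxygen and an amino group, and its remaining bond, as drawn, goes to N5. C1 and O7 are both attached to N5 and have no bond between them in the reactant. In the same step, N5-C1 breaks and C1-O7 forms, within this one molecule. The product carries no formal charge on any atom. New in it is C1-O7, which makes O7 the link between N5 and the carbamoyl carbon; N5 now bears one hydrogen, the isopropenyl group and O7, and C1 bears O7 in place of N5.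

The two barriers are taken from the minimum at the reactant end of the path; one level serves throughout, B3LYP-D3(BJ)/def2-SVP in the gas phase, for geometries and harmonic frequencies too; in this class one molecule passes through the saddle point. Zero-point energy is what a molecule's vibrations keep at absolute zero; a barrier takes in its change from starting point to saddle point. For this step the calculation gives 21.8 kcal/mol in electronic energy and 21.4 kcal/mol with zero-point energy: its correction is -0.4 kcal/mol. Counted over 137 of the class's steps, the correction has a median of -2.1 kcal/mol; the middle four fifths reach from -2.7 kcal/mol to -0.9 kcal/mol; the step told here lies over that range. Taking 2.1 kcal/mol off the electronic barrier of each of these steps gave the one with zero-point energy to within 1.2 kcal/mol in at least four cases in five: the margin to keep. The rule's answer for this step is 19.7 kcal/mol, the calculated barrier 21.4 kcal/mol; they part by 1.7 kcal/mol: outside the margin.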